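Start with the groups on the reacting atoms in this reaction, `Fc1c(F)c(F)c([C@H:5]2[CH2:4][C:3](c3ccccc3)=[N:1]2)c(F)c1F>>Fc1c(F)c(F)c(/[CH:5]=[N:1]/[C:3](c2ccccc2)=[CH2:4])c(F)c1F`: on the left, C5 carries a pentafluorophenyl group and one hydrogen, C3 carries a phenyl group, and C4 is a methylene joined to both of those carbons. What about N1? It bears no substituent of its own: a double bond ties it to C3 and a single bond ties it to C5. So what does that make? The reactant holds a four-membered ring of one nitrogen and three carbons, with one double bond inside it. C5 is a stereocentre in the reactant, and the product has none.

Now read the right side. The product, `[CH2:4]=[C:3](/[N:1]=[CH:5]/c1c(F)c(F)c(F)c(F)c1F)c1ccccc1`, is an open chain, and the four-membered ring is gone. Walk along it and you meet C4 as a methylene end, then C3 with its phenyl group, then N1, then C5 with its pentafluorophenyl group. The nitrogen now stands in the middle of the chain, between C3 and C5.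

Which bonds have to change to get from left to right? C4-C5 breaks, and it is the one bond that breaks. C4-C3 rises to a double bond. N1-C5 rises to a double bond. C3-N1 drops to a single bond. Do any hydrogens move? No: C4 keeps its two and C5 keeps its one. Do the aryl rings take part? No bond to either ring changes as drawn. Count the double bonds outside those rings and you get one on the left and two on the right, joined through N1 and C3.

So how high is the pass between ring and chain?

No structure was relaxed in a solvent: each number there rests on single points at the gas-phase geometries and is set against the gas phase; energies are electronic, at B3LYP-D3(BJ)/def2-SVP, the barrier counted from the minimum at the reactant end of the path; 0.5 kcal/mol or less counts as about the same. For this ring opening the calculation gives a barrier of 29.9 kcal/mol in the gas phase. In the conductor-like model acetonitrile raises the barrier by 0.3 kcal/mol and toluene raises it by 0.2 kcal/mol: both count as about the same as in the gas phase. In SMD acetonitrile raises the barrier by 0.8 kcal/mol and toluene raises it by 0.6 kcal/mol. For each solvent the two continuum models, the conductor-like one and SMD, give barriers within 0.5 kcal/mol of each other. N1 stays bonded to both C3 and C5 from ring to chain. By charge is meant the IAO charge. The labelled atoms are N1, the ring nitrogen, C3, the carbon bearing the phenyl group, C4, the methylene carbon, and C5, the carbon bearing the pentafluorophenyl group, and at them C4-C5 breaks, C4-C3 and N1-C5 rise to double bonds, and C3-N1 drops to a single bond. At the transition state the labelled atoms bear about as much charge, signs aside, as at the reactant end of the path. In every 100 steps computed alike whose labelled atoms bear about as much charge, signs aside, at the transition state, acetonitrile in the conductor-like model lowers the barrier in 46, raises it in 18 and leaves it about the same in 36: this step belongs to the 36 with about the same barrier; in SMD acetonitrile raises this step's barrier.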